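Which bonds have to be made and which broken between the labelled atoms of `C[c:7]1[cH:9][cH:5]c(=O)o[cH:6]1.COB(OC)[C:1]#[CH:3]>>COB(OC)[C:1]1=[CH:3][C@H:6]2OC(=O)[C@@H:5]1[CH:9]=[C:7]2C`? As drawn, from left to right, this step is a Diels-Alder reaction of a 2-pyrone with an alkyne. You make two bonds, C5-C1 and C6-C3. To see where those atoms sit, take the molecules one at a time.

The pyrone `C[c:7]1[cH:9][cH:5]c(=O)o[cH:6]1` is a six-membered ring of five carbons and one oxygen. Walk round it from the ring oxygen: you meet C6, which carries a hydrogen, then C7, which carries the methyl group, then C9 and C5, each with a hydrogen, and then the carbonyl carbon, which closes the ring back to the oxygen. As drawn, C7-C6 and C5-C9 are the ring's double bonds, with the single bond C9-C7 between them. Where are the reacting ends? They are C6, beside the ring oxygen, and C5, beside the carbonyl carbon.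

And the other partner? The alkyne `[CH:3]#[C:1]B(OC)OC` has its triple bond between C1 and C3. C1 carries a boron atom with two methoxy groups, and C3 carries a hydrogen.

What breaks, then? No bond breaks outright. C7-C6 drops to a single bond, C5-C9 drops to a single bond, and C9-C7 rises to a double bond. C1-C3, a triple bond in the alkyne, is a double bond in the product.

In the product `COB(OC)[C:1]1=[CH:3][C@H:6]2OC(=O)[C@@H:5]1[CH:9]=[C:7]2C`, C5 and C6 are bridgeheads joined by three two-atom bridges: the new C1-C3 unit, the C9-C7 unit and the ring's ester group. C5 now bears C1, and C6 now bears C3, and each keeps its hydrogen.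

Both barriers are electronic energies in the gas phase, counted from the separated molecules, on geometries from B3LYP-D3(BJ)/def2-SVP. Between B3LYP-D3(BJ)/def2-SVP and ωB97M-V/def2-TZVP this step's barrier moves by +5.6 kcal/mol: from 13.5 kcal/mol to 19.1 kcal/mol. That move has a median of +4.7 kcal/mol in its class (30 steps computed alike) and runs from +4.1 kcal/mol to +7.1 kcal/mol in eight of ten: this step lies inside that span. What to allow for on a next step of this class computed alike: 2.4 kcal/mol around the barrier at B3LYP-D3(BJ)/def2-SVP with the class's median added, as in eight of ten or more of these steps. This step's own sum, 18.2 kcal/mol, misses its barrier at ωB97M-V/def2-TZVP by 0.9 kcal/mol: within the allowance; with nothing added the two barriers lie 5.6 kcal/mol apart; this step is one of the 30 steps counted.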